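Acetyl member: `N#CC[N:5]=[N+:1]=[N-:6].CC(=O)[C:9](C)=[CH2:3]>>CC(=O)[C@:9]1(C)[N:5](CC#N)[N:1]=[N:6][CH2:3]1`

Methyl member: `N#CC[N:5]=[N+:1]=[N-:6].C[C:9](C)=[CH2:3]>>C[C:9]1(C)[N:5](CC#N)[N:1]=[N:6][CH2:3]1`

The two reactions shown share their class: either one, taken from left to right as drawn, is a 1,3-dipolar cycloaddition of an azide to an alkene.

One change separates the two: the acetyl group on C9 of the acetyl member is replaced by a second methyl group on C9 in the methyl member. Left-hand side of each: two separate molecules. One is the azide, `N#CC[N:5]=[N+:1]=[N-:6]`, a chain N5, N1, N6 with a cyanomethyl group on N5, a formal plus charge on N1 and a formal minus charge on N6. The other is the alkene, `[CH2:3]=[C:9](C)C(C)=O` in the acetyl member and `[CH2:3]=[C:9](C)C` in the methyl member, with its double bond C9-C3. C3 is a methylene end; C9 carries one methyl group plus the changed group. Right-hand side of each: one molecule, `CC(=O)[C@@:9]1(C)[CH2:3][N:6]=[N:1][N:5]1CC#N` and `C[C:9]1(C)[CH2:3][N:6]=[N:1][N:5]1CC#N`, a five-membered ring of N5, N1, N6, C3 and C9, with the formal charges gone. New on the right: N5-C9 and N6-C3, so two bonds form. C9-C3 drops to a single bond, and N5-N1 drops to a single bond. The changed group sits directly on C9, an atom whose bonds change, on both sides: on an alkene carbon at left, on the ring carbon bonded to N5 and C3 at right. In the acetyl member its carbonyl carbon is the atom attached to C9, and the carbonyl oxygen lies further off.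

Right-hand side less left-hand side, taken between the separate, relaxed molecules of the two sides: that is either member's reaction energy; what is compared throughout is the reaction energy at B3LYP-D3(BJ)/def2-SVP in the gas phase; reactants and products keep the structures optimised at B3LYP-D3(BJ)/def2-SVP, where their harmonic frequencies are computed as well; lower means further towards the negative; at 1.0 kcal/mol or less apart, two reaction energies are too close to call; free energy is meant at 298.15 K, with each molecule as an ideal gas at 1 atm; where two molecules become one, the free motion of two is traded for vibration in one, and the entropy so lost puts the reaction energy in free energy above the electronic one.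

The reaction energies in electronic energy are -28.2 kcal/mol (the acetyl member) and -30.1 kcal/mol (the methyl member): the methyl member is lower in reaction energy by 1.9 kcal/mol.

In free energy the acetyl member shows a reaction energy of -10.6 kcal/mol, the methyl member one of -12.3 kcal/mol; the difference comes to 1.7 kcal/mol, and the lower value belongs to the methyl member.

On paper, the methyl member's reaction forwards and the acetyl member's backwards add up to an exchange, whose energy is the methyl member's reaction energy less the acetyl member's.

From electronic energy to free energy, +17.6 kcal/mol is the shift of the acetyl member's reaction energy and +17.8 kcal/mol that of the methyl member's; with its sign, the difference is -1.9 kcal/mol before and -1.7 kcal/mol after the change, 0.2 kcal/mol apart.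

For 490 pairs from 505 reactions of the class, a pair's difference changes by a median of 0.4 kcal/mol, against 17.6 kcal/mol for a reaction energy alone, both as sizes; in eight pairs out of ten the change is 0.7 kcal/mol or less; 350 pairs can be ranked in electronic energy, and in free energy the ranking is unchanged in 320, reversed in 1 and lost, as too close, in 29; this pair was itself counted.

If a further pair from the class is to be judged, the difference in electronic energy is kept as the estimate in free energy, with 0.7 kcal/mol either way covering eight cases out of ten; the ranking is kept in 320 of 350 ranked pairs; one reaction energy alone shifts by 17.6 kcal/mol in the median, at least double the 0.4 kcal/mol of a difference; agreement between the two settings is counted; the accuracy of the harmonic treatment is a separate matter.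

Carried over unchanged, this pair's difference would be off by 0.2 kcal/mol, within the 0.7 kcal/mol allowed; the ranking is the same both times: the methyl member lies lower in electronic energy and in free energy.

How often such an estimate holds was counted on some computed cases of the class; for further cases it may hold less often.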